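`[CH:3]#[CH:4].C1CC1[S:8][OH:1]`

Read off the drawing: in the sulfenic acid, S8 carries a cyclopropyl ring and O1, and O1 carries H1. In the alkyne, which is ethyne, C3 and C4 share the triple bond and each bears one hydrogen. Written out, the step is `[CH:3]#[CH:4].C1CC1[S:8][OH:1]>>C1CC1[S@@:8]([CH:4]=[CH2:3])=[O:1]`. As drawn, from left to right, this step is a syn addition of a sulfenic acid to an alkyne over five centres, giving the vinyl sulfoxide. H1 passes from O1 to C3: the O1-H1 bond breaks and the C3-H1 bond forms. At the other alkyne carbon, the C4-S8 bond forms, tying the two molecules together. C3-C4 drops to a double bond. In the product, C3 is a methylene end holding the former H1, and C4 bears one hydrogen and S8. O1 is now the sulfoxide oxygen, drawn double to S8, and S8 is a stereocentre drawn with one configuration. Each barrier stands above the separated molecules; one level serves throughout, B3LYP-D3(BJ)/def2-SVP, and the energies are electronic; nothing was optimised in a solvent model: the gas-phase geometries are kept, and the energy in such a model is computed on them as they are. The barrier of this step is 8.8 kcal/mol in the gas phase, 10.5 kcal/mol in a conductor-like polarizable continuum model of toluene: the change of medium shifts the barrier by +1.7 kcal/mol. Among the steps counted for the class, 338 in all, the median of the shifts is +1.8 kcal/mol, and +1.4 kcal/mol to +2.1 kcal/mol is the span of eight in ten; this step, itself counted, lies within that span. Should a further step of the class come up, the barrier in the conductor-like model of toluene is estimated as the one in the gas phase plus 1.8 kcal/mol, in most cases within 0.4 kcal/mol, the span's greatest distance from the median; such a margin leaves the continuum model's own error aside. On the present step 8.8 kcal/mol plus 1.8 kcal/mol comes out at 10.6 kcal/mol, and the calculation in the conductor-like model of toluene has 10.5 kcal/mol; the two lie 0.1 kcal/mol apart, inside the margin; had nothing been added, 1.7 kcal/mol would lie between the two.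

How often such an estimate holds was counted on some computed cases of the class; for further cases it may hold less often.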